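`CCOC(=O)/[CH:5]=[CH:4]/[O:7][CH2:3][C:1]#[CH:2]>>CCOC(=O)[C@H:5]([CH:2]=[C:1]=[CH2:3])[CH:4]=[O:7]`

`C1COC(/[CH:5]=[CH:4]/[O:7][CH2:3][C:1]#[CH:2])O1>>C1COC([C@H:5]([CH:2]=[C:1]=[CH2:3])[CH:4]=[O:7])O1`

Each of the two reactions drawn here, read from left to right, is a propargyl Claisen-type [3,3]-sigmatropic rearrangement to an allene.

Common to the ethoxycarbonyl member and the 1,3-dioxolan-2-yl member is a chain of six reacting atoms: C5, C4, O7, C3, C1 and C2. In each reactant, O7 is an ether oxygen bound to C4 and to the methylene carbon C3. C4 is joined to C5 by a double bond, and C3 carries the alkyne unit C1-C2, whose terminal carbon C2 bears a hydrogen. In both reactions, C5-C2 forms and O7-C3 breaks in the same step. C4-O7 rises to a double bond, C5-C4 drops to a single bond, C3-C1 rises to a double bond, and the triple bond C1-C2 becomes a double bond. The one group that differs sits on C5, an atom that gains a bond. In the ethoxycarbonyl member it is an ester group, attached through its carbonyl carbon. In the 1,3-dioxolan-2-yl member it is a saturated five-membered ring of three carbons and two oxygens, attached through the carbon between the two oxygens. Each product is an aldehyde at C4 with a terminal allene spanning C2, C1 and C3. Its stereocentre C5 carries one hydrogen, C4, C2 and the varied group.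

Each structure is the one optimised at B3LYP-D3(BJ)/def2-SVP, whatever the level of its energy; the zero of both barriers is the reactant at its lowest located minimum; a gap is called only where it is larger than 1.0 kcal/mol; the kind of energy and the medium stay the same throughout: electronic energy, in the gas phase.

At B3LYP/def2-SVP the calculation gives 32.6 kcal/mol for the ethoxycarbonyl member and 28.8 kcal/mol for the 1,3-dioxolan-2-yl member, a gap of 3.8 kcal/mol with the 1,3-dioxolan-2-yl member as the lower.

At B3LYP-D3(BJ)/def2-SVP the barrier is 30.2 kcal/mol for the ethoxycarbonyl member and 26.6 kcal/mol for the 1,3-dioxolan-2-yl member; between the two lies a gap of 3.6 kcal/mol, the 1,3-dioxolan-2-yl member being the lower.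

Between B3LYP/def2-SVP and B3LYP-D3(BJ)/def2-SVP the two barriers move by -2.4 kcal/mol (the ethoxycarbonyl member) and -2.2 kcal/mol (the 1,3-dioxolan-2-yl member); taken as the 1,3-dioxolan-2-yl member's barrier less the ethoxycarbonyl member's, the gap is -3.8 kcal/mol at B3LYP/def2-SVP and -3.6 kcal/mol at B3LYP-D3(BJ)/def2-SVP, a move of 0.2 kcal/mol.

Across 79 counted pairs of 54 reactions in this class, a barrier's move has a median size of 2.8 kcal/mol, a gap's move one of 0.6 kcal/mol, and eight of ten gaps move by no more than 0.9 kcal/mol; 65 of the pairs have a gap that is called at B3LYP/def2-SVP: at B3LYP-D3(BJ)/def2-SVP the order is kept in 59 of these, turned round in none and too close to call in 6; this pair is among those counted.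

With a further pair of the class in view, the gap at B3LYP/def2-SVP carries over to B3LYP-D3(BJ)/def2-SVP as it is, within 0.9 kcal/mol in eight cases of ten; a barrier by itself moves by 2.8 kcal/mol in the median, at least twice as far as a gap (0.6 kcal/mol); the 0.9 kcal/mol comes from the spread of the gaps' moves and says nothing of the error of either level.

For this pair the gap's move is 0.2 kcal/mol: within the 0.9 kcal/mol that covers eight cases of ten; the order of the two holds, with the 1,3-dioxolan-2-yl member the lower at B3LYP/def2-SVP as at B3LYP-D3(BJ)/def2-SVP.

How often such an estimate holds was counted on some computed cases of the class; for further cases it may hold less often.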